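Let us put the step on the board: `c1(c(OCc2ccccc2)c([c:2](c([N+](=O)[O-])c1F)[O-:5])F)F.Fc1ccc(cc1)[CH2:6][Br:3]>>c1cccc(c1)COc1c(c(F)c([N+]([O-])=O)[c:2](c1F)[O:5][CH2:6]c1ccc(cc1)F)F.[Br-:3]`. On the substrate, O5 sits on C2 and carries the formal negative charge. The two ring neighbours of C2 bear the nitro group and a fluorine, and the same ring holds three fluorines in all, along with a benzyloxy group. In the fluorobenzyl bromide, C6 is a methylene carbon bonded to Br3 and to a ring that has a fluorine para to C6.

What happens here is a halide displacement at carbon by an aryloxide.

The drawing asks for two changes: O5-C6 forms and C6-Br3 breaks. So we have questions for the board. How long are these two bonds at the saddle point? How far has each of them changed there? What happens to C2-O5, which is drawn single on both sides? And which partner gives up charge?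

Lengths come first. The computed structure has lengths of 1.92 Å for O5-C6 and 2.65 Å for C6-Br3 at the transition state. Our yardsticks are C6-Br3 measuring 1.99 Å at the path's reactant end and O5-C6 measuring 1.45 Å in the path's last minimum.

Now we need one convention: Wiberg bond orders and charges stem from GFN2-xTB. What do the two reacting bonds look like in these terms? We find O5-C6 with a bond order of 0.37 at the transition state and C6-Br3 with a bond order of 0.38. And the bond that joins O5 to the ring? Here we read C2-O5 with a bond order of 1.32.

Which way does charge go between the two partners? In the calculation, the substrate has given up charge at the saddle point, and the fluorobenzyl bromide has taken up charge at the saddle point.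

That leaves the height of the step, and for that we settle how to read energies: counting starts at the two partners' complex, in gas-phase electronic energy, unless said otherwise. The origin of geometries and energies is a neural network potential, OrbMol v2. How high is it, then? For this step the computation shows a 17.5 kcal/mol barrier. The barrier belongs to one initial conformer. The potential was fitted to ωB97M-V with def2-TZVPD.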